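Notes on the ring opening of `[NH2:4][c:7]1[cH:5][cH:9][c:1](O)[nH:2]1`, forecast against calculation.

The forecaster reasoned that this is a step in which one ring bond is cut and nothing new is made. It expected the whole cost to come from bond breaking plus the loss of the ring's special stabilization. The forecaster pictured the amino nitrogen N4 feeding its lone pair into C7 as the ring bond stretches, and it thought that the electron pair of the broken bond would stay on the C7 side. On the other side N2 was expected to keep a lone pair and to end up as an imine nitrogen on C1. The forecaster thought that the hydroxyl group on C1 would help the imino carbon somewhat. Even so, the forecaster judged that an open chain with separated charges should lie high above the ring in the gas phase. From that the forecaster inferred that the transition state should look like the product, and it expected the ring bond to be stretched past the midpoint of its breaking at the saddle point. For the barrier the forecaster expected a high value, with only partial compensation from the two heteroatom groups.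

Now the structures, for my own bookkeeping. The labelled reaction is `O[c:1]1[cH:9][cH:5][c:7]([NH2:4])[nH:2]1>>[H]/[N:2]=[C:1](O)/[CH:9]=[CH:5]\[C-:7]=[NH2+:4]`. The ring has five atoms: C1, C9, C5, C7 and N2. C1 carries the hydroxyl group, C7 carries the amino group N4, and N2 carries a hydrogen. C7-N2 breaks, and that is the only bond drawn as lost. The product `[H]/[N:2]=[C:1](O)/[CH:9]=[CH:5]\[C-:7]=[NH2+:4]` is an open chain, drawn with a formal negative charge on C7 and a formal positive charge on N4.

How long is the breaking bond along the way? The calculation starts from a C7-N2 distance of 1.39 Å at the reactant end of the path and arrives at a C7-N2 distance of 3.04 Å at the transition state. A convention before anything electronic: by bond order is meant the Wiberg bond order in the IAO basis, by charge the IAO charge, at B3LYP-D3(BJ)/def2-SVP. By that count, C7-N2 stands at 101% of its change in bond order at the transition state, and the calculation gives C7-N2 with a bond order of 0.03. The other four bonds of the list come out, in the calculation, as N4-C7 with a bond order of 1.70, C1-N2 with a bond order of 1.78 and C5-C9 with a bond order of 1.68. The remaining one is C9-C1 with a bond order of 1.07.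

Where does the charge sit? For the carbon end of the cut bond the calculation gives 0.12 e on C7 at the reactant end of the path and -0.07 e on C7 at the transition state. For the nitrogen end it gives -0.25 e on N2 at the reactant end of the path and -0.53 e on N2 at the transition state. The mode that carries the system over the saddle point has, in the calculation, a single imaginary frequency of 100i cm-1.

Then the energies, and their convention: the level is ωB97M-V/def2-TZVP//B3LYP-D3(BJ)/def2-SVP in the gas phase and the energies are given in electronic energy, unless something else is named; a barrier is counted from the minimum at the reactant end of the path. The climb out of the ring comes out, in the calculation, as a barrier of 49.4 kcal/mol in electronic energy above the minimum at the reactant end of the path at ωB97M-V/def2-TZVP//B3LYP-D3(BJ)/def2-SVP in the gas phase. Checking how this depends on the functional, the same saddle point gives a barrier in electronic energy above the minimum at the reactant end of the path in the gas phase of 49.4 kcal/mol at B3LYP-D3(BJ)/def2-SVP, 51.5 kcal/mol at M06-2X/def2-TZVP and 49.4 kcal/mol at ωB97M-V/def2-TZVP. For the whole step the calculation gives a reaction energy of 50.1 kcal/mol in electronic energy between the minima at the two ends of the path at ωB97M-V/def2-TZVP//B3LYP-D3(BJ)/def2-SVP in the gas phase.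

Verdicts, item by item. On the place of the saddle point along the path: the blind forecast that the transition state would be late holds: the saddle point is late. On the length of the breaking bond: the blind forecast of 2.10 Å for C7-N2 at the transition state came out 0.94 Å too short. On the height of the climb: the blind forecast of 55.0 kcal/mol for the barrier in electronic energy above the minimum at the reactant end of the path at ωB97M-V/def2-TZVP//B3LYP-D3(BJ)/def2-SVP in the gas phase came out 5.6 kcal/mol too high.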